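Two bonds have to be made in `COc1ccc([C:4]#[N+:7][S-:6])cc1.C[C:3]1=[CH:2]C1>>COc1ccc([C:4]2=[N:7][S:6][C@@H:2]3C[C@:3]23C)cc1`: C4-C3 and S6-C2 form, and no bond breaks outright. C3-C2 drops to a single bond, and C4-N7, drawn triple on the left, is drawn double on the right. As drawn, from left to right, this step is a 1,3-dipolar cycloaddition of a nitrile sulfide to an alkene. C4 carries the methoxy-bearing benzene ring. C3 carries the methyl group and stands in a three-membered ring with C2 and a methylene carbon. N7 bears a formal positive charge and S6 a formal negative charge, and the product shows neither. Its new ring has five atoms, C4, N7, S6, C2 and C3, and shares the C3-C2 bond with the three-membered ring, which stays in place.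

The saddle point and the minima on both sides were optimised at B3LYP-D3(BJ)/def2-SVP, and every other level named here is a single point on those structures. How high is the barrier on these geometries? What does each of the other levels give for this same saddle point, and how far does each number differ from that of the geometry's own level?

Energies are given in electronic energy at B3LYP-D3(BJ)/def2-SVP in the gas phase, unless something else is named, and a barrier is counted from the separated molecules. The geometry's own level yields a barrier of 3.3 kcal/mol in electronic energy above the separated molecules at B3LYP-D3(BJ)/def2-SVP in the gas phase. Two single-point levels share one basis set. The first of them gives a barrier of 13.0 kcal/mol in electronic energy above the separated molecules at B3LYP/6-31G(d)//B3LYP-D3(BJ)/def2-SVP in the gas phase. The second yields a barrier of 7.2 kcal/mol in electronic energy above the separated molecules at M06-2X/6-31G(d)//B3LYP-D3(BJ)/def2-SVP in the gas phase. Three single-point levels share a second basis set. With the first of these, the saddle point comes out with a barrier of 5.7 kcal/mol in electronic energy above the separated molecules at B3LYP-D3(BJ)/def2-TZVP//B3LYP-D3(BJ)/def2-SVP in the gas phase. Next stands a barrier of 5.1 kcal/mol in electronic energy above the separated molecules at PBE0-D3(BJ)/def2-TZVP//B3LYP-D3(BJ)/def2-SVP in the gas phase. The last of the three gives a barrier of 9.1 kcal/mol in electronic energy above the separated molecules at ωB97X-D/def2-TZVP//B3LYP-D3(BJ)/def2-SVP in the gas phase.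

The same minima also give the energy of the whole step, taken here in the same order of levels. The geometry's own level yields a reaction energy of -66.1 kcal/mol in electronic energy between the separate, relaxed molecules of the two sides at B3LYP-D3(BJ)/def2-SVP in the gas phase. The pair with the shared basis set gives a reaction energy of -57.2 kcal/mol in electronic energy between the separate, relaxed molecules of the two sides at B3LYP/6-31G(d)//B3LYP-D3(BJ)/def2-SVP in the gas phase, and then a reaction energy of -71.1 kcal/mol in electronic energy between the separate, relaxed molecules of the two sides at M06-2X/6-31G(d)//B3LYP-D3(BJ)/def2-SVP in the gas phase. The remaining three give a reaction energy of -63.4 kcal/mol in electronic energy between the separate, relaxed molecules of the two sides at B3LYP-D3(BJ)/def2-TZVP//B3LYP-D3(BJ)/def2-SVP in the gas phase, then a reaction energy of -74.3 kcal/mol in electronic energy between the separate, relaxed molecules of the two sides at PBE0-D3(BJ)/def2-TZVP//B3LYP-D3(BJ)/def2-SVP in the gas phase, and finally a reaction energy of -71.5 kcal/mol in electronic energy between the separate, relaxed molecules of the two sides at ωB97X-D/def2-TZVP//B3LYP-D3(BJ)/def2-SVP in the gas phase.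

What separates each single-point barrier from the barrier of the geometry's own level? For the first level of the pair, in electronic energy in the gas phase, the change from B3LYP-D3(BJ)/def2-SVP to B3LYP/6-31G(d)//B3LYP-D3(BJ)/def2-SVP raises the barrier, counted from the separated molecules, by 9.6 kcal/mol. For its partner, in electronic energy in the gas phase, the change from B3LYP-D3(BJ)/def2-SVP to M06-2X/6-31G(d)//B3LYP-D3(BJ)/def2-SVP raises the barrier, counted from the separated molecules, by 3.8 kcal/mol. Turning to the second basis set, in electronic energy in the gas phase, the change from B3LYP-D3(BJ)/def2-SVP to B3LYP-D3(BJ)/def2-TZVP//B3LYP-D3(BJ)/def2-SVP raises the barrier, counted from the separated molecules, by 2.4 kcal/mol. The next level of that group comes with its own figure: in electronic energy in the gas phase, the change from B3LYP-D3(BJ)/def2-SVP to PBE0-D3(BJ)/def2-TZVP//B3LYP-D3(BJ)/def2-SVP raises the barrier, counted from the separated molecules, by 1.8 kcal/mol. For the last of the three, in electronic energy in the gas phase, the change from B3LYP-D3(BJ)/def2-SVP to ωB97X-D/def2-TZVP//B3LYP-D3(BJ)/def2-SVP raises the barrier, counted from the separated molecules, by 5.7 kcal/mol.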